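`COC(=O)Oc1ccc[c:3]([N:9]=[N+:5]=[N-:8])[n:4]1`

One bond has to be made here, N4-N8, and the drawing shows none that breaks outright. The step as drawn is `COC(=O)Oc1ccc[c:3]([N:9]=[N+:5]=[N-:8])[n:4]1>>COC(=O)Oc1ccc[c:3]2[n:9][n:5][n:8][n:4]12`. As drawn, from left to right, this step is an azide-tetrazole ring closure. By bond order is meant the Wiberg bond order in the IAO basis. In the calculation, C3-N9 goes up in bond order and N5-N8 goes down in bond order.

Take the left side. It has a six-membered ring with one ring nitrogen, N4. C3 is the ring carbon next to N4, and it carries the azide group through N9. The chain runs from N9 to N5 in the middle, which has the formal plus charge, and on to N8 at the end, which has the formal minus charge. N4 and N8 have no bond between them on this side. The other ring carbon next to N4 carries the methyl carbonate group. That group is untouched: none of its bonds stands among those that change.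

Now the right side. It holds a five-membered ring with four nitrogens and one carbon, fused to the six-membered ring. The two rings share an edge, and the formal charges of the azide group are gone.

A chemist holding this compound wants plain answers, and the drawing gives no energies. How high is the climb from left to right? Where along the path does the transition state lie? Do the bond changes run in one go or in stages? And where does the right side stand in energy against the left?

For the numbers, energies are given in electronic energy at B3LYP-D3(BJ)/def2-SVP in the gas phase, unless something else is named, and a barrier is counted from the minimum at the reactant end of the path.

Near the top of the climb, the atoms to look at are N4 and N8, the pair that is bonded on the right side alone. 51% into the stretch of the path in which the bonds change, the electronic energy at B3LYP-D3(BJ)/def2-SVP in the gas phase stands at 22.9 kcal/mol above the minimum at the reactant end of the path; N4-N8 is 1.93 Å long (bond order 0.47).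

Where exactly is the pass? The transition state lies at 53% of the stretch of the path in which the bonds change. Judged by how far the bond changes have come, the transition state is central.

And how high is it? The calculation puts the climb at a barrier of 22.9 kcal/mol in electronic energy above the minimum at the reactant end of the path at B3LYP-D3(BJ)/def2-SVP in the gas phase. Right beside it stands a barrier of 22.1 kcal/mol in electronic energy above the minimum at the reactant end of the path at ωB97M-V/def2-TZVP//B3LYP-D3(BJ)/def2-SVP in the gas phase.

Next comes the matter of stages. Along the path the bonds change in one stage.

Back to the one bond being made. N4-N8 is half changed at 61% of the stretch of the path in which the bonds change.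

The next stop is the same pair of atoms on the other side of the pass. 95% into the stretch of the path in which the bonds change, the electronic energy at B3LYP-D3(BJ)/def2-SVP in the gas phase stands at 11.7 kcal/mol above the minimum at the reactant end of the path; N4-N8 is 1.46 Å long (bond order 1.06). At 95% of that stretch the path is not yet at its end: the energy there lies 5.4 kcal/mol above the minimum at the product end of the path. The step as a whole carries a reaction energy in electronic energy between the minima at the two ends of the path at B3LYP-D3(BJ)/def2-SVP in the gas phase that comes to 6.3 kcal/mol.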